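In `C/[CH:6]=[N:5]\[C:8](C)(N)[NH2:9]>>C[C@@H:6](/[N:5]=[C:8](/C)N)[NH2:9]`, C8 carries a methyl group and two amino groups, one of them the group on N9, and it is bonded to N5. C6, on the other side of N5, carries a methyl group and a hydrogen, and it is double-bonded to N5. Reading across the arrow, the amino group on N9 leaves C8 and ends on C6, while the methyl groups and the second amino group stay where they were. The N9-C6 bond forms and the C8-N9 bond breaks in the same step; C6-N5 drops to a single bond, and C8-N5 rises to a double bond. At the saddle point, C6, N5, C8 and N9 form a ring of four atoms.

The saddle point and the minima on both sides were optimised at B3LYP-D3(BJ)/def2-SVP in the gas phase; every other level discussed here is a single point on those structures. Three questions are open. How high is the barrier to this transfer of an amino group? What energy separates the two ends of the path? How far do these numbers differ from level to level?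

Barriers are counted from the minimum at the reactant end of the path; unless something else is named they are given in electronic energy, in the gas phase, at B3LYP-D3(BJ)/def2-SVP. The calculation finds a barrier in electronic energy above the minimum at the reactant end of the path at B3LYP-D3(BJ)/def2-SVP in the gas phase that comes to 52.4 kcal/mol. Beside that barrier stands a -17.1 kcal/mol reaction energy in electronic energy between the minima at the two ends of the path at B3LYP-D3(BJ)/def2-SVP in the gas phase.

The dispersion term can be taken off the level of the geometry, which leaves a barrier in electronic energy above the minimum at the reactant end of the path at B3LYP/def2-SVP//B3LYP-D3(BJ)/def2-SVP in the gas phase that comes to 52.4 kcal/mol. For the two ends of the path, the same step yields a -17.8 kcal/mol reaction energy in electronic energy between the minima at the two ends of the path at B3LYP/def2-SVP//B3LYP-D3(BJ)/def2-SVP in the gas phase. What part of the barrier belongs to the dispersion term? At B3LYP-D3(BJ)/def2-SVP, in electronic energy, the D3(BJ) dispersion term moves the barrier, counted from the minimum at the reactant end of the path, by 0.0 kcal/mol, which counts as about the same.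

Two further levels remain, M06-2X/def2-TZVP and ωB97M-V/def2-TZVP; they share a basis set, and their functionals are distinct. Taking the former, the saddle point stands at a barrier in electronic energy above the minimum at the reactant end of the path at M06-2X/def2-TZVP//B3LYP-D3(BJ)/def2-SVP in the gas phase that comes to 53.8 kcal/mol. Paired with it is a -14.7 kcal/mol reaction energy in electronic energy between the minima at the two ends of the path at M06-2X/def2-TZVP//B3LYP-D3(BJ)/def2-SVP in the gas phase. Against the level of the geometry, the difference can be stated directly: in electronic energy in the gas phase, the change from B3LYP-D3(BJ)/def2-SVP to M06-2X/def2-TZVP//B3LYP-D3(BJ)/def2-SVP raises the barrier, counted from the minimum at the reactant end of the path, by 1.5 kcal/mol.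

The last level assigns the step a barrier in electronic energy above the minimum at the reactant end of the path at ωB97M-V/def2-TZVP//B3LYP-D3(BJ)/def2-SVP in the gas phase that comes to 52.2 kcal/mol. Its counterpart for the two ends is a -14.4 kcal/mol reaction energy in electronic energy between the minima at the two ends of the path at ωB97M-V/def2-TZVP//B3LYP-D3(BJ)/def2-SVP in the gas phase. Set against the level of the geometry once again, in electronic energy in the gas phase, the change from B3LYP-D3(BJ)/def2-SVP to ωB97M-V/def2-TZVP//B3LYP-D3(BJ)/def2-SVP moves the barrier, counted from the minimum at the reactant end of the path, by 0.2 kcal/mol, which counts as about the same.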